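`CO[C:4]([CH:3]=[CH2:5])=[CH2:7].N#C[C:9]#[CH:6]>>CO[C:4]1=[CH:3][CH2:5][C:9](C#N)=[CH:6][CH2:7]1`

`C[C:4]([CH:3]=[CH2:5])=[CH2:7].N#C[C:9]#[CH:6]>>C[C:4]1=[CH:3][CH2:5][C:9](C#N)=[CH:6][CH2:7]1`

The two reactions drawn here belong to one class: read from left to right, each is a Diels-Alder reaction with an alkyne as the dienophile.

What stays the same in both reactions is the alkyne partner, `[CH:6]#[C:9]C#N`: a carbon-carbon triple bond, C9-C6, with a cyano group on C9 and a hydrogen on C6. The frame of the diene stays the same too: four carbons in a row, C5, C3, C4 and C7, with double bonds at C5-C3 and C4-C7. In both the methoxy member and the methyl member, two bonds form: C5-C9 and C7-C6. No bond breaks outright as drawn. C5-C3 drops to a single bond, C4-C7 drops to a single bond, C3-C4 rises to a double bond, and the triple bond C9-C6 becomes a double bond. The one group that is changed sits on C4: a methoxy group, attached through its oxygen, in `[CH2:5]=[CH:3][C:4](=[CH2:7])OC`, and a methyl group in `[CH2:5]=[CH:3][C:4](=[CH2:7])C`. C4 forms no new bond to the alkyne; it stands next to C7, an end of the diene that does. The products, `CO[C:4]1=[CH:3][CH2:5][C:9](C#N)=[CH:6][CH2:7]1` and `C[C:4]1=[CH:3][CH2:5][C:9](C#N)=[CH:6][CH2:7]1`, are six-membered carbon rings with ring double bonds at C3-C4 and C9-C6 and methylene carbons at C5 and C7.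

Gaps of 1.0 kcal/mol or less are left uncalled; the geometries come from B3LYP-D3(BJ)/def2-SVP for both levels; both members' barriers are counted from the separated molecules; the kind of energy and the medium stay the same throughout: electronic energy, in the gas phase.

The methoxy member's barrier stands at 13.4 kcal/mol and the methyl member's at 13.3 kcal/mol at B3LYP-D3(BJ)/def2-SVP, a gap of 0.1 kcal/mol: too close to call.

At ωB97M-V/def2-TZVP the barrier is 21.0 kcal/mol for the methoxy member and 19.9 kcal/mol for the methyl member: the methyl member has the lower barrier, by 1.1 kcal/mol.

Between B3LYP-D3(BJ)/def2-SVP and ωB97M-V/def2-TZVP the two barriers move by +7.6 kcal/mol (the methoxy member) and +6.6 kcal/mol (the methyl member); with its sign, as the methyl member's barrier less the methoxy member's, the gap reads -0.1 kcal/mol and then -1.1 kcal/mol: a move of 1.0 kcal/mol.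

Taking the counted pairs of the class together, 215 pairs of 239 reactions, the median size of a barrier's move is 5.9 kcal/mol, that of a gap's move 0.5 kcal/mol; 1.0 kcal/mol or less is the move of eight gaps in ten; taken over the 138 pairs whose gap is called at B3LYP-D3(BJ)/def2-SVP: the same order at ωB97M-V/def2-TZVP in 113, the other order in 1, too close to call in 24; the class's count takes in this pair too.

For a further pair of this class, the gap at B3LYP-D3(BJ)/def2-SVP carries over to ωB97M-V/def2-TZVP as it is, within 1.0 kcal/mol in eight cases of ten; the barriers themselves move at least twice as far: 5.9 kcal/mol in the median against 0.5 kcal/mol; these numbers are on the change of level alone, not on how true either level is.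

With 1.0 kcal/mol, the move of this pair's gap lies within the allowance of 1.0 kcal/mol; the order of the two is too close to call at B3LYP-D3(BJ)/def2-SVP and called at ωB97M-V/def2-TZVP, with the methyl member the lower.

How often such an estimate holds was counted on some computed cases of the class; for further cases it may hold less often.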